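The structure for this answer is `[n:8]1[c:9](-[c:4]2[cH:2]c(Cl)s[c:3]2[Cl:5])[c:6](/[CH:7]=N/N/C(=N\[H])N)n2CCSc12`. Start at the open end of the chain, where a carbon bears an amino group and an imine group. That carbon is joined through a nitrogen to a second nitrogen, which is double-bonded to the carbon bearing H7. This carbon is attached to C6 of an imidazole ring. The imidazole shares a bond with a saturated sulfur ring, and its atoms lead from C6 to C9, which is bonded to N8 and to C4 of a thiophene. The thiophene holds a further chlorine on the carbon beside C2. The moving part is therefore the link C9-C4, between the imidazole and the thiophene. No bond forms or breaks: this is the passage of two linked aromatic rings through a common plane. Next to the axis, N8 is bare, C6 bears an alkene or imine carbon, C2 bears a hydrogen and C3 bears a chlorine. Coordinates and energies come from the neural network potential OrbMol v2. At the transition state C6 faces C2 and N8 faces C3. Only this passage was computed, not the one that brings C6 past C3.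

Working blind from the drawing, the forecaster first noted that both rings were pentagons, whose outer angles splay wide and hold neighbouring groups further apart than on hexagons. It judged this passage the easier of the flat routes, as it kept the chlorine away from the hydrazone arm. It then counted the costs: chlorine and nitrogen lone pairs pressing against each other at a short contact, and H2 crowding the arm, which it thought able to bend or tilt a little in relief. Against these it set the conjugation regained between the electron-rich rings and, mistakenly, a weak attraction from N8 to the positive cap on the chlorine, a cap that in fact points outward along the C3-Cl5 bond, away from N8. It concluded that the barrier ought to be modest, far below the cost of taking the chlorine across the arm. For the start it pictured a clearly twisted, shallow well, with the arm and the chlorine pushing out of the plane while conjugation held the rings back from a right angle.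

The calculation comes next. The potential was trained to match ωB97M-V/def2-TZVPD. The angle between the two ring planes is about 50° in the first minimum, 5° in the transition structure and about 50° in the second minimum. For the twist at the start the forecast was 46°, about 4° too narrow. The torsion angle C6-C9-C4-C3 is 174° at the saddle. Now take each flank of the axis in turn. At the transition state, where C6 meets C2, H7···H2 is down to 1.89 Å. Where N8 passes C3, the nearest approach is N8···Cl5 at 2.99 Å. The axis and its outer angle complete the geometry. C9-C4 keeps the value 1.47 Å from start to end. The angle C9-C4-C2 is 124° in the first minimum, 125° in the transition structure and 124° in the second minimum. Barriers start from the starting minimum, as gas-phase electronic energy. The passage costs a barrier of 4.1 kcal/mol. A single initial conformer underlies the barrier. On the barrier the forecaster offered 3.0 kcal/mol, which is 1.1 kcal/mol too low. The end lies at 0.0 kcal/mol against the start, which counts as level.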